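Start with the groups on the reacting atoms, which you can read straight off the drawing: `C[C:1](Cl)=[C:7]=O.CC(Cl)=[C:6]=[O:8]>>C/C(Cl)=[C:6]1/[C@@:1](C)(Cl)[C:7](=O)[O:8]1`. As drawn, from left to right, this step is a [2+2] cycloaddition of two ketenes to a 4-alkylidene beta-lactone (the diketene type).

What are the two molecules on the left? They are one and the same compound, `CC(Cl)=C=O`, a ketene whose end carbon bears a methyl group and a chlorine. The labels give the two copies different jobs. In one copy, `C[C:1](Cl)=[C:7]=O`, your eye goes to that substituted end carbon, C1, and to the central carbon, C7. In the other copy, `CC(Cl)=[C:6]=[O:8]`, it goes to the central carbon, C6, and to its oxygen, O8. And on the right? The product, `C/C(Cl)=[C:6]1/[C@@:1](C)(Cl)[C:7](=O)[O:8]1`, is a single molecule with a four-membered ring of three carbons and one oxygen. Which bonds are new? C1-C6 forms, from the substituted end of one copy to the central carbon of the other, and C7-O8 forms, from the central carbon of that same substituted copy to the oxygen of the other. Which bonds are gone? C1-C7 drops to a single bond, and C6-O8 drops to a single bond. What sits at the reacting atoms now? C1 is a ring carbon with its methyl group and chlorine, drawn with one definite configuration, and C6 carries a double bond pointing out of the ring to a carbon with a methyl group and a chlorine of its own.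

The two reaction energies told here are taken between the separate, relaxed molecules of the two sides, as the product side's energy less the reactant side's; throughout this class two molecules become one; everything here is at B3LYP-D3(BJ)/def2-SVP in the gas phase, the geometries and harmonic frequencies too; free energies are for ideal gases at 298.15 K, each species at 1 atm. A correction of +17.3 kcal/mol leads from this step's reaction energy of -42.3 kcal/mol in electronic energy to -25.0 kcal/mol in free energy. The entropy term alone comes to +14.9 kcal/mol: the product is one molecule where two moved and turned freely, and that motion is now vibration; the remaining +2.4 kcal/mol of the correction comes from zero-point energy and thermal enthalpy. For the 22,021 computed steps of whatever class in which two molecules become one, the largest with 28 non-hydrogen atoms, the corrections centre on a median of +18.1 kcal/mol, with four in five between +16.1 kcal/mol and +19.7 kcal/mol; where no class is known, add 18.1 kcal/mol to the electronic reaction energy and keep a margin of 2.0 kcal/mol. That margin comes from the classes counted, most of them cycloadditions, and does not hold for every class: many steps that join two molecules add only about 15 kcal/mol. The 134 steps counted for this class have their median correction at +17.4 kcal/mol, and four in five of the corrections lie between +16.9 kcal/mol and +18.1 kcal/mol; this step's own correction lies inside that range. The finer rule puts the reaction energy in free energy of a further step of the class at its electronic reaction energy plus 17.4 kcal/mol, margin 0.7 kcal/mol, that range's farthest reach from its median; the two margins come from how far the corrections scatter; the error of the level itself is in neither. The coarser rule, worked on this step, gives -24.2 kcal/mol where the calculation has -25.0 kcal/mol: 0.8 kcal/mol apart, inside the coarser rule's margin of 2.0 kcal/mol. With the class known, -42.3 kcal/mol plus 17.4 kcal/mol comes to -24.9 kcal/mol, which leaves 0.1 kcal/mol to the computed -25.0 kcal/mol, inside the class's margin of 0.7 kcal/mol; here the class's rule comes nearer.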